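A: Read the drawn structure first. In `N#CC[C@@H:4]1[CH:5]=[CH:6][CH2:1][O:8][C:3]1=O` the ring carbon C4 carries a cyanomethyl group, and it is bonded to the ester carbon C3 on one side and to C5 of the ring alkene on the other.

B: What stands on that side chain, and what lies across the ring?

A: The cyano group hangs on the methylene, one carbon removed from C4. Across the ring, C6 of the alkene is bonded to the methylene C1, C1 to the ring oxygen O8, and O8 to C3. The ring has six atoms. C3 also bears the carbonyl oxygen, C4 bears one hydrogen and C1 bears two.

B: Which bonds have to change?

A: Set the two sides against each other in `N#CC[C@@H:4]1[CH:5]=[CH:6][CH2:1][O:8][C:3]1=O>>N#CC/[CH:4]=[CH:5]/[CH:6]=[CH2:1].O=[C:3]=[O:8]`. C4-C3 breaks and C1-O8 breaks. C4-C5 rises to a double bond, C6-C1 rises to a double bond, O8-C3 rises to a double bond, and C5-C6 drops to a single bond. One fragment is a diene with the cyanomethyl group on C4. The other is carbon dioxide.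

B: If the bonds are the same on both paths, where is the fork?

A: At the C4-C5 double bond of the product. The E-alkene path ends in `[CH2:1]=[CH:6]/[CH:5]=[CH:4]/CC#N`, and the Z-alkene path ends in `[CH2:1]=[CH:6]/[CH:5]=[CH:4]\CC#N`. The Z-alkene path starts from `N#CC[C@H:4]1[CH:5]=[CH:6][CH2:1][O:8][C:3]1=O`, with C4 drawn in the opposite configuration. The two drawings of the reactant are mirror images, and either enantiomer can take either path.

B: What would one expect from the structures alone?

A: The forecaster pictured the cyanomethyl group pointing outward on the way to the E-alkene and inward toward C1 on the way to the Z-alkene. It reasoned that the inward group would press on the C1 hydrogens as the diene flattened. It judged that the cyano group would be too remote to treat the two paths differently. The forecaster expected that the E-alkene path would have the lower barrier, and it guessed a definite figure for the gap.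

B: The barriers, then?

A: Barriers are counted from the reactant at its lowest located minimum; unless something else is named they are given in electronic energy, in the gas phase, at ωB97M-V/def2-TZVP//B3LYP-D3(BJ)/def2-SVP. The blind forecast that the E-alkene path would have the lower barrier holds: the barrier in electronic energy above the reactant at its lowest located minimum at ωB97M-V/def2-TZVP//B3LYP-D3(BJ)/def2-SVP in the gas phase on the E-alkene path, 44.1 kcal/mol, is lower than that on the Z-alkene path, 52.3 kcal/mol. For the size of the gap, the blind forecast of 3.5 kcal/mol for the gap by which the E-alkene path would lie below the other, both barriers taken in electronic energy above the reactant at its lowest located minimum at ωB97M-V/def2-TZVP//B3LYP-D3(BJ)/def2-SVP in the gas phase, came out 4.7 kcal/mol too small.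

B: And the gap itself?

A: In the calculation, the barrier in electronic energy above the reactant at its lowest located minimum at ωB97M-V/def2-TZVP//B3LYP-D3(BJ)/def2-SVP in the gas phase of the Z-alkene path lies 8.2 kcal/mol above that of the E-alkene path. The E-alkene path is favoured over the Z-alkene path, of the paths computed.

B: What do the two breaking bonds look like at the top of each path?

A: Bond orders are Wiberg bond orders in the IAO basis, at B3LYP-D3(BJ)/def2-SVP. The E-alkene path shows C4-C3 at 1.82 Å and C1-O8 at 2.16 Å at the E-alkene transition state. At the E-alkene transition state, C4-C3 is less advanced than C1-O8. The Z-alkene path shows C4-C3 at 1.80 Å and C1-O8 at 2.19 Å at the Z-alkene transition state. At the Z-alkene transition state, C4-C3 is less advanced than C1-O8.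

B: Where does the saddle point lie along each path?

A: The transition state is central in both paths. Set side by side, the two paths are about the same in the C4-C3 distance, the share of its change in bond order that C4-C3 has made and the share of its change in bond order that C1-O8 has made, all at the transition state.

B: And the two ends of the reaction?

A: For the overall step, the reaction energy in electronic energy between the separate, relaxed molecules of the two sides at ωB97M-V/def2-TZVP//B3LYP-D3(BJ)/def2-SVP in the gas phase on the E-alkene path, -0.2 kcal/mol, is lower than that on the Z-alkene path, 2.0 kcal/mol.

B: What about the barriers from the calculation that supplied the geometries?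

A: That calculation has it that the barrier in electronic energy above the reactant at its lowest located minimum at B3LYP-D3(BJ)/def2-SVP in the gas phase on the Z-alkene path, 46.8 kcal/mol, is higher than that on the E-alkene path, 38.9 kcal/mol.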